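Which groups sit at the reacting atoms of `CC(=O)[C:8]1=[CH:5][C@:2]2(c3ccccc3)[CH:10]=[CH:6][C@H:11]1[C:9](=O)[O:3]2>>O=[C:9]=[O:3].CC(=O)[c:8]1[cH:11][cH:6][cH:10][c:2](-c2ccccc2)[cH:5]1`? The step drawn here, read from left to right, is a retro-Diels-Alder loss of carbon dioxide from the bicyclic adduct of a 2-pyrone and an alkyne.

In the bicyclic reactant `CC(=O)[C:8]1=[CH:5][C@:2]2(c3ccccc3)[CH:10]=[CH:6][C@H:11]1[C:9](=O)[O:3]2`, C2 and C11 are the bridgeheads. C2 carries the phenyl group and the ring oxygen O3. C11 carries one hydrogen and the carbonyl carbon C9. Next to C11 stands C8, which bears the acetyl group and is double-bonded to C5, a carbon with one hydrogen that is joined to C2. A further link between the bridgeheads is the double bond C6-C10, with C6 on C11 and C10 on C2. The lactone bridge, C9 and O3, completes the cage.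

Which bonds break? Two do, C11-C9 and C2-O3: the single bonds that tie the lactone bridge to the bridgeheads. No new bond appears between atoms that were apart in the reactant.

What leaves? C9 departs with O3 and its carbonyl oxygen as carbon dioxide, `O=[C:9]=[O:3]`, and O3-C9 rises to a double bond.

What is new in the carbons left behind? C2, C5, C8, C11, C6 and C10 now make up the benzene ring of `CC(=O)[c:8]1[cH:11][cH:6][cH:10][c:2](-c2ccccc2)[cH:5]1`. C11-C6, C11-C8, C10-C2 and C2-C5 gain double-bond character, and the drawn double bonds C6-C10 and C8-C5 become bonds of that ring. C2 now bears the phenyl group and no oxygen, and C11 bears its hydrogen alone.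

The two barriers told here count from the reactant at its lowest located minimum; in this class one molecule passes through the saddle point; all at B3LYP-D3(BJ)/def2-SVP in the gas phase, the geometries and harmonic frequencies too. No vibration is ever at rest; what all of them keep at absolute zero is the zero-point energy, and its change enters the barrier. This step's barrier: 12.1 kcal/mol in electronic energy, 10.9 kcal/mol with zero-point energy; the correction is -1.2 kcal/mol. Counted over 356 of the class's steps, the correction has a median of -1.7 kcal/mol; the middle four fifths reach from -1.9 kcal/mol to -1.5 kcal/mol; the step told here lies over that range. On a further step of the class take 1.7 kcal/mol off the electronic barrier and keep a margin of 0.2 kcal/mol: that held in at least four of five counted steps. The rule's answer for this step is 10.4 kcal/mol, the calculated barrier 10.9 kcal/mol; they part by 0.5 kcal/mol: outside the margin.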